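The substituents are what I look at in this drawing: `O=C(C(F)(F)F)[C:2]1=[CH:3][CH2:8][O:7][S@:5](=O)[CH2:1]1>>O=C(C(F)(F)F)[C:2]([CH:3]=[CH2:8])=[CH2:1].O=[S:5]=[O:7]`. The one substituent on the carbon skeleton of `O=C([C:2]1=[CH:3][CH2:8][O:7][S@:5](=O)[CH2:1]1)C(F)(F)F` is a trifluoroacetyl group, a ketone carbonyl carrying a trifluoromethyl group, and it sits on C2. C2 is an alkene carbon, double-bonded to C3, and it also carries C1, a methylene group bonded to S5. C3 bears one hydrogen. C8 is a second methylene group, bonded to C3 on one side and to O7 on the other. S5 carries a further oxygen, doubly bonded and outside the ring, and S5 is drawn with a defined configuration. The six ring atoms run C1, C2, C3, C8, O7, S5.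

As drawn, from left to right, this step is a retro-hetero-Diels-Alder loss of sulfur dioxide from a sultine to a diene.

Taking the drawing apart, two bonds break: C1-S5 and C8-O7. Each of them joins one of the ring's methylene carbons to a ring heteroatom. No bond forms between atoms that were apart in the starting ring. What leaves is S5 with both of its oxygens, as sulfur dioxide, `O=[S:5]=[O:7]`, and in that molecule O7-S5 rises to a double bond. The four carbons that remain stay joined as a chain, C1, C2, C3, C8. Along that chain C1-C2 rises to a double bond, C3-C8 rises to a double bond, and C2-C3 drops to a single bond. The trifluoroacetyl group stays on C2, which becomes an inner carbon of the diene `[CH2:8]=[CH:3][C:2](=[CH2:1])C(=O)C(F)(F)F`, while C1 and C8 become its two methylene ends. At the transition state the reacting atoms form a ring of six atoms, endo in shape. The trifluoroacetyl group is attached to that ring at C2, and its carbonyl and its carbon-fluorine bonds are drawn alike on both sides of the reaction.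

Energies are electronic, at B3LYP-D3(BJ)/def2-SVP in the gas phase, counted from the minimum at the reactant end of the path; how far a bond has come means the share made of its change in Wiberg bond order between the path's two ends. This step's barrier is 23.9 kcal/mol and its reaction energy +11.1 kcal/mol. The saddle point has C1-S5 at 2.29 Å (bond order 0.39) and C8-O7 at 1.97 Å (bond order 0.40). On the mean the two breaking bonds have come 57% of their way at the saddle point; the 276 steps of its class computed alike show a median of 55%, eight of ten between 53% and 57%: this step lies at the upper edge of that span, within a point of its end. Up to a reaction energy of +7.3 kcal/mol, their median, these steps make up the less uphill half, with saddle points at a median of 54%; the other half at 56%: in this class the bonds have come less far at the saddle points of the less uphill steps; this step is of the more uphill half. Taken class by class, 167 classes computed alike: the classes' saddle points lie at a median of 26% in the third with the most downhill median reaction energies (-107.9 kcal/mol to -35.0 kcal/mol), 39% in the middle third, 51% in the third at the uphill end (-7.8 kcal/mol to +38.4 kcal/mol); this step's class, at +7.3 kcal/mol, belongs to the last third; for related steps textbooks know this direction, the more downhill the earlier the saddle point, as the Hammond postulate. Eight of ten or more of the steps of this step's class keep within 2 points of its median; allow for as much on a next step of the class; less far the less uphill that next step is.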